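`OC[c:4]1[n:6][n:2][cH:10][n:11][n:9]1.[CH:1]#[CH:8]`

The ring carbon C4 carries a hydroxymethyl group and sits between N6 and N9. The ring carbon C10, across the six-membered ring, carries a hydrogen and sits between N2 and N11. The alkyne carbons C1 and C8 each carry a hydrogen. The step is drawn as `OC[c:4]1[n:6][n:2][cH:10][n:11][n:9]1.[CH:1]#[CH:8]>>OC[C@:4]12[N:6]=[N:2][C@H:10]([N:11]=[N:9]1)[CH:8]=[CH:1]2`. Two bonds form, C4-C1 and C10-C8. N6-N2 and N9-N11 rise to double bonds, and C1-C8 is drawn double on the right-hand side. As drawn, from left to right, this step is a Diels-Alder reaction of an azine with an alkyne.

From these structures the forecaster reasoned that the four nitrogen atoms should leave the ring electron-poor. It thought that the alkyne would supply the electron density, and it judged that a partner with no substituents would be no ideal match. The forecaster concluded that the barrier should not be low.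

The forecaster reasoned that the hydroxymethyl group should make C4 less eager to engage, by weak electron release and by standing in the way of the incoming alkyne carbon. It expected C10, with only its hydrogen, to be the more electrophilic and more accessible carbon. The forecaster expected C10-C8 to form earlier along the path and C4-C1 to lag.

The forecaster pictured both ends closing in a single event with no intermediate, which should give one transition state and one stage. It concluded that the transition state should be central, with both new bonds partly formed.

For the numbers that follow, the level is B3LYP-D3(BJ)/def2-SVP in the gas phase, the energies are given in electronic energy and a barrier is counted from the complex of the two partners, unless something else is named. In what follows, by bond order is meant the Wiberg bond order in the IAO basis.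

The pairs to look at are C4 with C1 and C10 with C8, and once 26% of the stretch of the path in which the bonds change lies behind, the electronic energy at B3LYP-D3(BJ)/def2-SVP in the gas phase has come to 14.8 kcal/mol above the complex of the two partners; C4-C1 measures 2.34 Å (bond order 0.16), C10-C8 measures 2.35 Å (0.16).

Where does the transition state lie? 43% of the stretch of the path in which the bonds change lies before the transition state. The blind forecast that the transition state would be central does not hold: early or late is judged here by the bond orders: on average the two forming bonds have come 31% of their way at the transition state (early under 40%, late over 60%), which makes it early; the place on the way, in per cent of the stretch, is a second measure.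

How high does it stand? The first answer comes as a barrier that comes to 19.5 kcal/mol above the complex of the two partners, in electronic energy at ωB97M-V/def2-TZVP//B3LYP-D3(BJ)/def2-SVP in the gas phase. On the path itself stands a barrier that comes to 17.9 kcal/mol above the complex of the two partners, in electronic energy at B3LYP-D3(BJ)/def2-SVP in the gas phase. The blind forecast of 19.0 kcal/mol for the barrier in electronic energy above the complex of the two partners at B3LYP-D3(BJ)/def2-SVP in the gas phase came out 1.1 kcal/mol too high, which counts as a hit.

Do the two new bonds change together or one after the other? The blind forecast that C10-C8 would change before C4-C1 along the path does not hold: along the path C10-C8 and C4-C1 change together. C10-C8 reaches half of its change at 55% of the stretch of the path in which the bonds change, and C4-C1 reaches half of its change at 56% of that stretch. At the transition state, C10-C8 and C4-C1 are about equally far along.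

And how many stages does the path have? The blind forecast that the path would run in one stage holds: the path has a single stage.

The same four atoms, C4, C1, C10 and C8, come into view again, and once 74% of the stretch of the path in which the bonds change lies behind, the electronic energy at B3LYP-D3(BJ)/def2-SVP in the gas phase has come to 3.9 kcal/mol below the complex of the two partners; C4-C1 measures 1.83 Å (bond order 0.75), C10-C8 measures 1.82 Å (0.78).

From the point at 74% of that stretch the energy has 31.9 kcal/mol yet to fall to the minimum at the product end of the path. The calculation gives a reaction energy of -35.8 kcal/mol between the minima at the two ends of the path, in electronic energy at B3LYP-D3(BJ)/def2-SVP in the gas phase.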